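The reaction `CC[C@]1(C(=O)OC)C[C@@H:8]2[CH:9]=[N:3][C@H:5]1[N:1]=[N:6]2>>CC[C@]1(C(=O)OC)C[CH:8]=[CH:9][N:3]=[CH:5]1.[N:6]#[N:1]` starts from a cage with two bridgehead carbons, C5 and C8. C5 carries N1, N3 and one hydrogen, and its neighbouring ring carbon is quaternary, bearing an ethyl group and a methyl ester group. C8 carries N6, C9 and one hydrogen, and its neighbour is a methylene group that links it to the quaternary carbon. N1 and N6 make up the azo bridge, joined by a nitrogen-nitrogen double bond. C9 and N3 make up the second unsaturated bridge, joined by a carbon-nitrogen double bond.

As drawn, from left to right, this step is a retro-Diels-Alder loss of dinitrogen from the bicyclic adduct of an azine and an alkene.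

As drawn, C8-N6 and N1-C5 break, and N1 and N6 depart as dinitrogen. C8-C9 rises to a double bond, C5-N3 rises to a double bond, and N3-C9 drops to a single bond. The ring that remains has six members and keeps the quaternary carbon with its ethyl and ester groups.

The forecaster reasoned that both bonds to the azo bridge should break in one concerted motion. It reasoned that this should place the barrier beneath that of a stepwise diradical path. It expected the rigid azo cage to resist the loss of dinitrogen, with the conjugated product tempering that resistance. The forecaster expected the driving force to come from the very strong triple bond of dinitrogen, with further help from the opening of the cage and from conjugation in the new ring. The step should therefore be exothermic.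

How high is the climb? From here on, unless the sentence names something else, read every energy as electronic energy at ωB97M-V/def2-TZVP on geometries from B3LYP-D3(BJ)/def2-SVP in the gas phase and every barrier as measured from the reactant at its lowest located minimum. The calculation gives a barrier of 10.9 kcal/mol above the reactant at its lowest located minimum, in electronic energy at ωB97M-V/def2-TZVP//B3LYP-D3(BJ)/def2-SVP in the gas phase. The blind forecast of 33.0 kcal/mol for the barrier in electronic energy above the reactant at its lowest located minimum at ωB97M-V/def2-TZVP//B3LYP-D3(BJ)/def2-SVP in the gas phase lies 22.1 kcal/mol over the calculated value.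

Turning to the level of theory, keeping the structures of the saddle point and of the minima on both sides as B3LYP-D3(BJ)/def2-SVP gave them, the barrier in electronic energy above the reactant at its lowest located minimum in the gas phase is 7.6 kcal/mol at B3LYP-D3(BJ)/def2-SVP, 10.2 kcal/mol at PBE0-D3(BJ)/def2-TZVP, 11.4 kcal/mol at ωB97X-D/6-311+G(d,p) and 10.9 kcal/mol at ωB97M-V/def2-TZVP. With B3LYP-D3(BJ)/def2-SVP as the reference, PBE0-D3(BJ)/def2-TZVP//B3LYP-D3(BJ)/def2-SVP gives a barrier, counted from the reactant at its lowest located minimum, that is 2.6 kcal/mol higher, in electronic energy in the gas phase. Likewise, with B3LYP-D3(BJ)/def2-SVP as the reference, ωB97X-D/6-311+G(d,p)//B3LYP-D3(BJ)/def2-SVP gives a barrier, counted from the reactant at its lowest located minimum, that is 3.8 kcal/mol higher, in electronic energy in the gas phase.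

Solvent models come last. For toluene, the barrier, counted from the reactant at its lowest located minimum, rises by 1.1 kcal/mol on the way from the gas phase into the SMD (solvation model based on density) continuum model of toluene, at B3LYP-D3(BJ)/def2-SVP, in electronic energy. For acetonitrile, the barrier, counted from the reactant at its lowest located minimum, rises by 1.9 kcal/mol on the way from the gas phase into a conductor-like polarizable continuum model of acetonitrile, at B3LYP-D3(BJ)/def2-SVP, in electronic energy. With the second model of that solvent, the barrier, counted from the reactant at its lowest located minimum, rises by 2.4 kcal/mol on the way from the gas phase into the SMD (solvation model based on density) continuum model of acetonitrile, at B3LYP-D3(BJ)/def2-SVP, in electronic energy.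

Where does the step lead? The step has a reaction energy that comes to -34.7 kcal/mol between the minima at the two ends of the path, in electronic energy at ωB97M-V/def2-TZVP//B3LYP-D3(BJ)/def2-SVP in the gas phase. Its geometry level shows a reaction energy that comes to -32.8 kcal/mol between the minima at the two ends of the path, in electronic energy at B3LYP-D3(BJ)/def2-SVP in the gas phase. The products yield a reaction energy that comes to -33.1 kcal/mol between the separate, relaxed molecules of the two sides, in electronic energy at ωB97M-V/def2-TZVP//B3LYP-D3(BJ)/def2-SVP in the gas phase. The blind forecast of -45.0 kcal/mol for the reaction energy in electronic energy between the separate, relaxed molecules of the two sides at ωB97M-V/def2-TZVP//B3LYP-D3(BJ)/def2-SVP in the gas phase lies 11.9 kcal/mol under the calculated value.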